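`C=[CH:6]C.[H]/N=[C:7](\C)[NH2:9]`

Start with what stands on the reacting atoms. In propene the inner alkene carbon C6 carries a methyl group, the hydrogen H6 and a double bond to a methylene end. In acetamidine the central carbon C7 carries a methyl group, the amino nitrogen N9 and a double bond to a second nitrogen with one hydrogen of its own. Both molecules are open chains with no formal charge. The reaction as drawn is `C=[CH:6]C.[H]/N=[C:7](\C)[NH2:9]>>[H]/N=[C:7](\C)[C:6](=C)C.[NH3:9]`. Sorted by what happens to the bonds, this step stands with steps that start from two molecules, from a public data set, recomputed alike, in which likewise a carbon-carbon bond forms, a hydrogen-nitrogen bond forms, a carbon-hydrogen bond breaks and a carbon-nitrogen bond breaks. In the steps of one class the same bonds change and the same ones share an atom; the members have at most 10 non-hydrogen atoms.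

Four bonds change in this one step, and they fall out as an exchange of partners between the two molecules. On the propene side C6-H6 breaks, and on the acetamidine side C7-N9 breaks. C7-C6 forms and joins the two carbon skeletons, while N9-H6 forms at the amino nitrogen. At the saddle point C6, H6, N9 and C7 make up a ring of four atoms. In the larger product C7 bears C6 in place of the amino group, and C6 bears C7 in place of H6. The second product is ammonia, made up of N9, its two hydrogens and H6.

Geometries from B3LYP-D3(BJ)/def2-SVP; on them electronic energies in the gas phase, barriers from the separated molecules. At B3LYP/def2-SVP this step's barrier is 79.7 kcal/mol, at B3LYP-D3(BJ)/def2-SVP 73.0 kcal/mol: a move by -6.7 kcal/mol. Of its class 130 steps are computed alike: for them that move has a median of -6.1 kcal/mol, and eight of ten lie between -7.7 kcal/mol and -4.8 kcal/mol: this step lies inside that span. For a next step of this class computed alike, add the class's median to its barrier at B3LYP/def2-SVP and allow 1.6 kcal/mol either way for the barrier at B3LYP-D3(BJ)/def2-SVP: of the steps counted, eight of ten or more bear that out. This step's own barriers, 79.7 kcal/mol at B3LYP/def2-SVP and 73.0 kcal/mol at B3LYP-D3(BJ)/def2-SVP, differ by 6.7 kcal/mol; adding the median gives 73.6 kcal/mol and leaves 0.6 kcal/mol: within the allowance. This step is one of the 130 steps counted.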